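Question: what does the step `O=C[C:3]1=[C:5](Cl)[CH2:7][O:2][C:6](=O)[CH2:8]1>>O=C[C:3]([C:5](Cl)=[CH2:7])=[CH2:8].O=[C:6]=[O:2]` do to the bonds of its ring?

In `O=C[C:3]1=[C:5](Cl)[CH2:7][O:2][C:6](=O)[CH2:8]1`, C3 carries the formyl group and C5 the chlorine atom, and these two carbons share the ring double bond. C7 is a methylene group between C5 and O2, and C8 is a methylene group between C3 and C6. C6 is the carbonyl carbon of the cyclic ester, bonded to the ring oxygen O2 and to C8, and the ring has six members.

The step drawn here, read from left to right, is a retro-hetero-Diels-Alder loss of carbon dioxide from a 3,6-dihydro-2-pyranone to a diene.

Two bonds break, C8-C6 and C7-O2, and they lie on either side of O2-C6 in the ring. These two breaks split the ring into two molecules. C3-C5 drops to a single bond. C8-C3 rises to a double bond, and C5-C7 rises to a double bond, which gives the diene `[CH2:7]=[C:5](Cl)[C:3](=[CH2:8])C=O`, a chain running C8, C3, C5, C7 with methylene ends at C8 and C7. O2-C6 rises to a double bond, and C6 leaves with O2 and its carbonyl oxygen as `O=C=O`.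

Every barrier is taken from the reactant at its lowest located minimum; barriers are told in electronic energy, at B3LYP-D3(BJ)/def2-SVP; no structure was relaxed in a solvent model: each such model acts on the gas-phase geometries as they are. For this step the calculation gives a barrier of 47.2 kcal/mol in the gas phase and of 46.1 kcal/mol in a conductor-like polarizable continuum model of acetonitrile; the shift with the change of medium is -1.1 kcal/mol. In the class as counted, 493 steps, this change of medium moves the barrier by -2.4 kcal/mol in the median; -4.2 kcal/mol to -0.8 kcal/mol covers eight of ten steps; this step belongs to those counted and lies within that span. Where a further step of this class comes in, the barrier in the conductor-like model of acetonitrile is estimated as the one in the gas phase less 2.4 kcal/mol, the margin being 1.8 kcal/mol, the span's greatest distance from the median; the margin is as wide as the shift scatters in the class and says nothing of a model's accuracy; with 1.8 kcal/mol of margin on 2.4 kcal/mol, eight cases of ten share the sign of the shift, while its size runs from -4.2 kcal/mol to -0.8 kcal/mol. For the step at hand, 47.2 kcal/mol less 2.4 kcal/mol gives 44.8 kcal/mol, while the conductor-like model of acetonitrile gives 46.1 kcal/mol, so that 1.3 kcal/mol lies between the two, inside the margin; with nothing taken off the gap would be 1.1 kcal/mol: on this step the rule does worse than leaving the barrier as it is.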